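`C/[C:2](C(=O)C(F)(F)F)=[S+:3]\[O-:7].FC(F)(F)C[C:8]#[CH:6]`

We start from the ring of five atoms in which the bonds change: C2, S3, O7, C6 and C8. On the board we write the whole step: `C/[C:2](C(=O)C(F)(F)F)=[S+:3]\[O-:7].FC(F)(F)C[C:8]#[CH:6]>>C[C@:2]1(C(=O)C(F)(F)F)[S:3][O:7][CH:6]=[C:8]1CC(F)(F)F`. As drawn, from left to right, this step is a 1,3-dipolar cycloaddition of a sulfine (a thiocarbonyl oxide) to an alkyne. This sulfine has two forms, and this step starts from the one with the larger group on carbon across from the oxygen; its barrier and reaction energy count from that form alone. Partner A is `C/[C:2](=[S+:3]\[O-:7])C(=O)C(F)(F)F`, which bears C2, S3 and O7, and partner B is `[CH:6]#[C:8]CC(F)(F)F`, which bears C6 and C8.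

Let us read the drawing slowly. Two bonds form, C2-C8 and O7-C6, and they close the ring. C2-S3 drops to a single bond. C8-C6 is drawn triple in partner B and double in the product. S3 carries the formal plus charge and O7 the formal minus charge in partner A. C2 bears a methyl group and a carbonyl group with a trifluoromethyl group on it. C8 bears a methylene group that leads to a second trifluoromethyl group, and C6 bears only hydrogen.

That leaves us with some open questions. How long are the new bonds at the saddle point? How far has each one come? Which partner gives electrons? And how high is the climb?

The calculation locates a saddle point with a single imaginary frequency of 462i cm-1. Its ring has lengths of 2.25 Å for C2-C8 and 2.06 Å for O7-C6 at the transition state. The carbonyl group on C2 is s-cis there, with its oxygen on the same side of its bond to C2 as the double bond C2-S3. For comparison, the finished ring has a C2-C8 distance of 1.52 Å at the product end of the path and an O7-C6 distance of 1.35 Å.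

To count progress we need our terms: by bond order is meant the Wiberg bond order in the IAO basis, by charge the IAO charge, at B3LYP-D3(BJ)/def2-SVP. The bond order of C2-C8 at the transition state, 0.32, and that of O7-C6, 0.35, are about the same. At the transition state, C2-C8 and O7-C6 are about equally far along, and the two forming bonds have made 32% of their change in bond order on average at the transition state. What about the bonds already present in the partners? Here we find C2-S3 with a bond order of 1.24, C8-C6 with a bond order of 2.44 and S3-O7 with a bond order of 1.17. Placing the saddle point on the path, this is an early transition state, and the path has a single stage.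

Now the electrons. Partner B has given up 0.07 e of charge at the transition state, and partner A has taken up 0.07 e of charge at the transition state.

That brings us to the energies, and we fix our convention: here the level is PBE0-D3(BJ)/def2-SVP//B3LYP-D3(BJ)/def2-SVP in the gas phase, energies are told in enthalpy and a barrier is measured from the complex of the two partners, save where something else is named. The climb to the saddle point comes out as a barrier of 20.5 kcal/mol at PBE0-D3(BJ)/def2-SVP//B3LYP-D3(BJ)/def2-SVP in the gas phase, in enthalpy, above the complex of the two partners. Where does the step end? The ring closes with a -59.7 kcal/mol reaction energy at PBE0-D3(BJ)/def2-SVP//B3LYP-D3(BJ)/def2-SVP in the gas phase, in enthalpy, between the minima at the two ends of the path. A basis as small as def2-SVP describes oxidised sulfur poorly. For steps of this kind the more reliable ωB97M-V/def2-TZVP puts the barrier about 8 kcal/mol higher than PBE0-D3(BJ)/def2-SVP does. For steps of this kind ωB97M-V/def2-TZVP puts the reaction energy about 16 kcal/mol higher than PBE0-D3(BJ)/def2-SVP does, which would make it about -44 kcal/mol in enthalpy for this step.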